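Looking at the two drawn molecules, the forecaster thought at once of a ring-forming addition in which a four-carbon unit meets a two-carbon unit. Partner A is `Br[c:9]1[cH:1][cH:2][cH:3]o1`, which bears C1, C2, C3 and C9, and partner B is `[CH2:7]=[C:6](C#N)C#N`, which bears C6 and C7. In partner A the bromine sits on C9, next to the ring oxygen, and C3 is the carbon on the other side of that oxygen. In partner B both cyano groups sit on C6, and C7 is a plain methylene end. In the product C9-C7 and C3-C6 are new bonds, C1-C2 rises to a double bond, and the oxygen ends up as a bridge across the new carbon ring.

The forecaster reasoned that the oxygen ring would act as the giver of electrons and the dicyano alkene as the taker. It reasoned that the two cyano groups would steady any negative or radical character on C6, so that the bond to C6 should trail. The methylene end C7 was expected to be the eager site, and the forecaster pictured it bonding to C9 with some push from the lone pairs of the bromine. From this the forecaster expected an uneven saddle point, with C9-C7 clearly the tighter contact and C3-C6 still a long one.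

On the barrier, the forecaster argued that the oxygen ring would give up some of its special stability on reacting, which should add to the cost. It thought that the activated alkene would take some of that cost back, and that bringing two free molecules together in the gas should carry a penalty in free energy. On the position, the forecaster judged that the saddle point should be early, since it pictured one bond hardly started and both contacts still long.

Now to the computed structure. The reacting atoms form a ring of six atoms at the saddle point, and the motion across it has a single imaginary frequency of 401i cm-1. For the contact at the bromine-bearing carbon the optimised geometry has C9-C7 at 1.87 Å at the transition state. The forecast of 2.08 Å for C9-C7 came out 0.21 Å too long. The other contact, at the carbon with the two cyano groups, appears with C3-C6 at 2.57 Å. On this second distance, the forecast of 2.62 Å for C3-C6 came out 0.05 Å too long, which counts as a hit. For scale, the finished bicycle shows C9-C7 at 1.56 Å at the product end of the path and C3-C6 at 1.62 Å.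

Distances are one way to look at the two bonds, and the sharing of electrons is another. A word on definitions: bond orders are Wiberg bond orders in the IAO basis and charges are IAO charges, at B3LYP-D3(BJ)/def2-SVP. By that count, the bond order of C9-C7 at the transition state, 0.58, is larger than that of C3-C6, 0.20. The vibration that carries the system over the top tells how the motion is split: of the stretching of the two forming bonds in the imaginary mode, C9-C7 makes up 81%. Electrons also move between the two molecules, and partner A has given up 0.29 e of charge at the transition state. On the orbital side, the gap from the HOMO of partner A to the LUMO of partner B at B3LYP-D3(BJ)/def2-SVP, 3.3 eV, is smaller than the gap from the HOMO of partner B to the LUMO of partner A at B3LYP-D3(BJ)/def2-SVP, 8.5 eV.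

How far along does the saddle point sit? C9-C7 has covered 60% of the way to its product bond order at the transition state, and C3-C6 has covered 22% of the way to its product bond order. On average the two forming bonds stand at 41% of their change in bond order. As to where that places it on the path, the blind forecast that the transition state would be early does not hold: this is a central transition state.

That leaves the energies, and their convention comes once: barriers are counted from the separated molecules; unless something else is named they are given in free energy (harmonic, 1 atm), in the gas phase, at ωB97M-V/def2-TZVP//B3LYP-D3(BJ)/def2-SVP. The overall change from the two starting molecules to the bicycle is a 1.2 kcal/mol reaction energy in free energy (harmonic, 1 atm) between the separate, relaxed molecules of the two sides at ωB97M-V/def2-TZVP//B3LYP-D3(BJ)/def2-SVP in the gas phase. The climb to the saddle point comes out as a barrier of 27.0 kcal/mol in free energy (harmonic, 1 atm) above the separated molecules at ωB97M-V/def2-TZVP//B3LYP-D3(BJ)/def2-SVP in the gas phase. Regarding that height, the blind forecast of 23.0 kcal/mol for the barrier in free energy (harmonic, 1 atm) above the separated molecules at ωB97M-V/def2-TZVP//B3LYP-D3(BJ)/def2-SVP in the gas phase came out 4.0 kcal/mol too low.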